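`[O:8]=[CH2:3].[H]/N=C\[CH:6](C)[CH3:2]`

I start with the ring. At the saddle point six reacting atoms form a ring: C3, O8, H2, C2, C6 and H6.

Now I walk round it. The partners are `[CH2:3]=[O:8]` and `[H]/N=C\[CH:6](C)[CH3:2]`. In the second molecule, C6 carries a methyl group, the carbon of the imine group, H6 and C2. C2 is a methyl carbon, and it carries H2. On the other partner, C3 is double-bonded to O8. H6-C6 breaks and C3-H6 forms. H2-C2 breaks and O8-H2 forms. C6-C2 rises to a double bond. C3-O8 drops to a single bond. The products are `CO` and `[H]/N=C\C(=C)C`. I count two bonds formed and two broken, all in this one step.

Next I pin down the structures. The saddle point and the minima on both sides were optimised at B3LYP-D3(BJ)/def2-SVP. Every other level I use here is a single point on those geometries.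

Now the open questions. What does a change of level do to the barrier of this step? How high is that barrier at each level? What separates the two sides of the reaction? What follows is electronic energy at B3LYP-D3(BJ)/def2-SVP in the gas phase wherever nothing else is named, with each barrier counted from the separated molecules.

I take the shifts ahead of the barriers. The dispersion term comes up for a start. At B3LYP-D3(BJ)/def2-SVP, in electronic energy, the D3(BJ) dispersion term lowers the barrier, counted from the separated molecules, by 4.5 kcal/mol. Now I turn to M06-2X/def2-TZVP. Set against B3LYP-D3(BJ)/def2-SVP, M06-2X/def2-TZVP//B3LYP-D3(BJ)/def2-SVP raises the barrier, counted from the separated molecules, by 7.9 kcal/mol, both in electronic energy in the gas phase.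

I have the shifts, and I can write down the barriers in the same order. The structures as optimised give a 37.5 kcal/mol barrier in electronic energy above the separated molecules at B3LYP-D3(BJ)/def2-SVP in the gas phase. Next I note a 42.0 kcal/mol barrier in electronic energy above the separated molecules at B3LYP/def2-SVP//B3LYP-D3(BJ)/def2-SVP in the gas phase. The third entry is a 45.4 kcal/mol barrier in electronic energy above the separated molecules at M06-2X/def2-TZVP//B3LYP-D3(BJ)/def2-SVP in the gas phase.

That leaves the two sides of the reaction, with no saddle point involved. I begin again with the level of the geometries, which gives a 6.0 kcal/mol reaction energy in electronic energy between the separate, relaxed molecules of the two sides at B3LYP-D3(BJ)/def2-SVP in the gas phase. Beside it I set a 5.3 kcal/mol reaction energy in electronic energy between the separate, relaxed molecules of the two sides at B3LYP/def2-SVP//B3LYP-D3(BJ)/def2-SVP in the gas phase. I close the row with a 3.0 kcal/mol reaction energy in electronic energy between the separate, relaxed molecules of the two sides at M06-2X/def2-TZVP//B3LYP-D3(BJ)/def2-SVP in the gas phase.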